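Groups on the reacting atoms, read straight off the drawing `Fc1ccccc1/[CH:3]=[S+:6]/[O-:8].CS[CH:7]=[CH2:4]>>CS[C@H:7]1[O:8][S:6][C@@H:3](c2ccccc2F)[CH2:4]1`: C3 carries one hydrogen and a phenyl ring with fluorine on the ring carbon next to the point of attachment; C7 carries one hydrogen and a methylthio group; C4 is a plain methylene end with two hydrogens. As drawn, from left to right, this step is a 1,3-dipolar cycloaddition of a sulfine (a thiocarbonyl oxide) to an alkene. So the sulfine is the molecule with the fluorophenyl ring. Its C3 is double-bonded to S6, S6 holds O8 by a single bond as drawn, S6 has a formal plus and O8 a formal minus, and S6 has no other substituent. The alkene is methyl vinyl sulfide: C7 is double-bonded to C4, and the sulfur of the methylthio group is attached to C7. That sulfur is not a reacting atom and stays on C7 throughout.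

Note the pairing of the ends. The carbon with the fluorophenyl ring meets the methylene end, so C3-C4 forms. The oxygen meets the carbon with the methylthio group, so O8-C7 forms. Two bonds form in this step. C3-S6 drops to a single bond, and C4-C7 drops to a single bond. At the saddle point the reacting atoms form a ring of five atoms, and the shape is endo.

The product has a new saturated five-membered ring of three carbons, one sulfur and one oxygen, and the formal charges are gone. C3 now bears the fluorophenyl ring and one hydrogen, C7 the methylthio group and one hydrogen, and each of these two carbons is drawn as a defined stereocentre. Counted from the complex of the two partners: electronic energies, gas phase, geometries from B3LYP-D3(BJ)/def2-SVP throughout. From the separated molecules this step's barrier at B3LYP-D3(BJ)/def2-SVP reads -0.6 kcal/mol: the minus sign means that the saddle point lies below them; they first bind to a complex 11.6 kcal/mol below them, and from that complex the barriers here are counted. The depth of the complex is no sharp number here: in a double-zeta basis close partners borrow each other's basis functions, and that lowers both the complex and the transition state by a few kcal/mol against the separated molecules. Between B3LYP-D3(BJ)/def2-SVP and B3LYP-D3(BJ)/def2-TZVP this step's barrier moves by +4.3 kcal/mol: from 11.0 kcal/mol to 15.3 kcal/mol. Eight of ten of the 450 steps of its class computed alike show a move between +4.5 kcal/mol and +6.9 kcal/mol, with a median of +5.7 kcal/mol: this step lies under the lower end of that span. The barrier at B3LYP-D3(BJ)/def2-SVP with the class's median added came within 1.2 kcal/mol of the barrier at B3LYP-D3(BJ)/def2-TZVP in eight of ten or more of these steps: allow for as much on a next step of the class. For this step the sum is 16.7 kcal/mol and the barrier at B3LYP-D3(BJ)/def2-TZVP 15.3 kcal/mol: 1.4 kcal/mol apart, outside the allowance; without the median added the miss is 4.3 kcal/mol; this step is one of the 450 steps counted.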